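Bonds to account for in `C1COC([S@:1]([S:5][CH3:8])=[O:7])O1>>[CH2:8]=[S:5].C1COC([S:1][OH:7])O1`: H8-O7 forms, H8-C8 breaks and S5-S1 breaks. Reading the left side: S1 carries O7, S5 and a carbon of the five-membered ring with its two oxygens, while S5 carries the methyl carbon C8. H8 starts on C8 and ends on O7. On the right, C8-S5 rises to a double bond in `[CH2:8]=[S:5]`, and S1-O7 drops to a single bond. The ring stays bonded to S1 in `[OH:7][S:1]C1OCCO1`, where S1 links to O7 and O7 holds the former H8.

The step drawn here, read from left to right, is a syn elimination of a thiosulfinate over five centres, giving a thiocarbonyl compound and a sulfenic acid.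

The saddle point and the minima on both sides were optimised at B3LYP-D3(BJ)/def2-SVP; every other level below is a single point on those geometries. Open questions for these notes: how high does the saddle point stand above the reactant, and what does the whole step cost? And how far does each number differ from level to level?

What follows is electronic energy at B3LYP-D3(BJ)/def2-SVP in the gas phase, with each barrier counted from the reactant at its lowest located minimum, wherever nothing else is named. For the climb to the saddle point, the calculation gives a 19.4 kcal/mol barrier above the reactant at its lowest located minimum, in electronic energy at B3LYP-D3(BJ)/def2-SVP in the gas phase. The step as a whole comes with a reaction energy of 23.0 kcal/mol between the separate, relaxed molecules of the two sides, in electronic energy at B3LYP-D3(BJ)/def2-SVP in the gas phase.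

Now the other levels, starting with a second basis set for the same functional: what comes out at B3LYP-D3(BJ)/6-31G(d)? The saddle point here sits at a 24.0 kcal/mol barrier above the reactant at its lowest located minimum, in electronic energy at B3LYP-D3(BJ)/6-31G(d)//B3LYP-D3(BJ)/def2-SVP in the gas phase. For the overall step this single point has a reaction energy of 25.2 kcal/mol between the separate, relaxed molecules of the two sides, in electronic energy at B3LYP-D3(BJ)/6-31G(d)//B3LYP-D3(BJ)/def2-SVP in the gas phase. Set against B3LYP-D3(BJ)/def2-SVP, B3LYP-D3(BJ)/6-31G(d)//B3LYP-D3(BJ)/def2-SVP raises the barrier, counted from the reactant at its lowest located minimum, by 4.6 kcal/mol; both barriers are in electronic energy in the gas phase.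

Next, a second functional with that basis set: what does M06-2X/6-31G(d) say? This single point yields a 24.0 kcal/mol barrier above the reactant at its lowest located minimum, in electronic energy at M06-2X/6-31G(d)//B3LYP-D3(BJ)/def2-SVP in the gas phase. Its figure for the overall step is a reaction energy of 20.5 kcal/mol between the separate, relaxed molecules of the two sides, in electronic energy at M06-2X/6-31G(d)//B3LYP-D3(BJ)/def2-SVP in the gas phase. Set against B3LYP-D3(BJ)/def2-SVP, M06-2X/6-31G(d)//B3LYP-D3(BJ)/def2-SVP raises the barrier, counted from the reactant at its lowest located minimum, by 4.6 kcal/mol; both barriers are in electronic energy in the gas phase.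

Staying with that functional, what about the third basis set in the series, at M06-2X/def2-TZVP? The climb comes out as a 28.2 kcal/mol barrier above the reactant at its lowest located minimum, in electronic energy at M06-2X/def2-TZVP//B3LYP-D3(BJ)/def2-SVP in the gas phase. The overall step stands at a reaction energy of 25.2 kcal/mol between the separate, relaxed molecules of the two sides, in electronic energy at M06-2X/def2-TZVP//B3LYP-D3(BJ)/def2-SVP in the gas phase. Set against B3LYP-D3(BJ)/def2-SVP, M06-2X/def2-TZVP//B3LYP-D3(BJ)/def2-SVP raises the barrier, counted from the reactant at its lowest located minimum, by 8.8 kcal/mol; both barriers are in electronic energy in the gas phase.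

One level remains, ωB97X-D/def2-SVP, which uses the basis set of the geometry's level with a third functional. What are its numbers? The saddle point receives a 22.5 kcal/mol barrier above the reactant at its lowest located minimum, in electronic energy at ωB97X-D/def2-SVP//B3LYP-D3(BJ)/def2-SVP in the gas phase. The overall step receives a reaction energy of 19.2 kcal/mol between the separate, relaxed molecules of the two sides, in electronic energy at ωB97X-D/def2-SVP//B3LYP-D3(BJ)/def2-SVP in the gas phase. Set against B3LYP-D3(BJ)/def2-SVP, ωB97X-D/def2-SVP//B3LYP-D3(BJ)/def2-SVP raises the barrier, counted from the reactant at its lowest located minimum, by 3.1 kcal/mol; both barriers are in electronic energy in the gas phase.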